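Look at the two molecules as they are drawn before you think about any energy. The first is `COC(=O)[C:9](C#N)=[N+:8]=[N-:6]`. What sits on C9? A methyl ester group and a cyano group, and C9 is also joined to N8, which carries the formal positive charge; N6 at the end of the chain carries the formal negative one. The second molecule is `CO[CH:5]=[CH2:1]`. Here C5 bears a methoxy group, and C1 is a plain methylene end.

Now look at the product, `COC(=O)[C@@:9]1(C#N)[N:8]=[N:6][CH2:1][C@@H:5]1OC`. Which bonds are new? C9-C5 forms and N6-C1 forms, so two bonds form and a ring closes. The carbon that holds the ester group and the cyano group ends up next to the carbon that holds the methoxy group. In the drawing, C9-N8 drops to a single bond, and C5-C1 drops to a single bond as well. At the saddle point the reacting atoms form a ring of five atoms, and the ester's carbonyl group is s-trans to the reacting C9-N8 double bond.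

Where do the structures come from? The saddle point and the minima on both sides were optimised at B3LYP-D3(BJ)/def2-SVP in the gas phase. Each of the other levels is a single energy evaluation on those structures. That leaves you with two questions. What does going to each of the other levels do to the barrier of this step? And how high is the barrier at each of them?

You need a convention before any energy is named: energies are given in electronic energy at B3LYP-D3(BJ)/def2-SVP in the gas phase, unless something else is named, and a barrier is counted from the separated molecules.

Take the shifts one level at a time, starting with the change of basis set under the same functional name. For this saddle point, set against B3LYP-D3(BJ)/def2-SVP, B3LYP-D3(BJ)/6-31G(d)//B3LYP-D3(BJ)/def2-SVP lowers the barrier, counted from the separated molecules, by 2.6 kcal/mol, both in electronic energy in the gas phase. Next keep the basis set and go to the second functional name. Here, set against B3LYP-D3(BJ)/def2-SVP, PBE0-D3(BJ)/def2-SVP//B3LYP-D3(BJ)/def2-SVP moves the barrier, counted from the separated molecules, by 0.2 kcal/mol, which counts as about the same, both in electronic energy in the gas phase. What about the level in which both parts of the name are different? In that case, set against B3LYP-D3(BJ)/def2-SVP, ωB97X-D/def2-TZVP//B3LYP-D3(BJ)/def2-SVP raises the barrier, counted from the separated molecules, by 8.1 kcal/mol, both in electronic energy in the gas phase.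

Now the barriers themselves, in the same order of levels. How high does the saddle point stand in each? As the calculations have it, keeping the structures of the saddle point and of the minima on both sides as B3LYP-D3(BJ)/def2-SVP gave them, the barrier in electronic energy above the separated molecules in the gas phase is 15.8 kcal/mol at B3LYP-D3(BJ)/def2-SVP, 13.2 kcal/mol at B3LYP-D3(BJ)/6-31G(d), 15.6 kcal/mol at PBE0-D3(BJ)/def2-SVP and 24.0 kcal/mol at ωB97X-D/def2-TZVP.

The reaction energies get a paragraph of their own, again in the same order. The geometry's own level yields a reaction energy of -19.2 kcal/mol in electronic energy between the separate, relaxed molecules of the two sides at B3LYP-D3(BJ)/def2-SVP in the gas phase. With the other basis set you get a reaction energy of -23.7 kcal/mol in electronic energy between the separate, relaxed molecules of the two sides at B3LYP-D3(BJ)/6-31G(d)//B3LYP-D3(BJ)/def2-SVP in the gas phase. For the third level the computed value is a reaction energy of -26.5 kcal/mol in electronic energy between the separate, relaxed molecules of the two sides at PBE0-D3(BJ)/def2-SVP//B3LYP-D3(BJ)/def2-SVP in the gas phase. The remaining level has a reaction energy of -20.8 kcal/mol in electronic energy between the separate, relaxed molecules of the two sides at ωB97X-D/def2-TZVP//B3LYP-D3(BJ)/def2-SVP in the gas phase.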